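How high is the barrier of this step, when one and the same saddle point can be quoted as several different numbers?

Let us begin with the bonds, and read them off the reaction as drawn: `C[N+:6](C)(C)[N-:2][C:3](=[O:5])[CH2:9]c1cccnc1>>C[N:6](C)C.c1cncc([CH2:9][N:2]=[C:3]=[O:5])c1`. C9-N2 forms. C9-C3 breaks, and N2-N6 breaks in the same step. C3-N2 rises to a double bond. In the reactant, N6 carries three methyl groups and a positive formal charge, while N2 carries a negative formal charge and is bonded to the acyl carbon C3. That carbon holds O5 and the methylene carbon C9, which stands on a pyridine ring. Two molecules leave the path: the amine `CN(C)C` and the isocyanate `O=C=NCc1cccnc1`.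

The step drawn here, read from left to right, is a Curtius-type rearrangement of an N-acyl aminimide, the carbon group passing from the acyl carbon to nitrogen as the tertiary amine leaves.

Three questions are open. How high is the saddle point on the way to these products? How far does that figure move from one kind of energy to the next? And how far does it move from one level of theory to another?

Take one convention to start with: energies are given in electronic energy at ωB97M-V/def2-TZVP//B3LYP-D3(BJ)/def2-SVP in the gas phase and a barrier is counted from the reactant at its lowest located minimum, unless something else is named. The step then faces a 37.5 kcal/mol barrier in electronic energy above the reactant at its lowest located minimum at ωB97M-V/def2-TZVP//B3LYP-D3(BJ)/def2-SVP in the gas phase.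

Now walk through the kinds of energy. Zero-point energy is the vibrational energy that a molecule retains even in its lowest vibrational state. With that term included, the calculation arrives at a 33.5 kcal/mol barrier in electronic energy with zero-point energy above the reactant at its lowest located minimum at ωB97M-V/def2-TZVP//B3LYP-D3(BJ)/def2-SVP in the gas phase. Enthalpy comes next, with a 34.5 kcal/mol barrier in enthalpy above the reactant at its lowest located minimum at ωB97M-V/def2-TZVP//B3LYP-D3(BJ)/def2-SVP in the gas phase. The harmonic treatment brings us to a 32.0 kcal/mol barrier in free energy (harmonic, 1 atm) above the reactant at its lowest located minimum at ωB97M-V/def2-TZVP//B3LYP-D3(BJ)/def2-SVP in the gas phase. The other standard state gives a 32.0 kcal/mol barrier in free energy (harmonic, 1 M) above the reactant at its lowest located minimum at ωB97M-V/def2-TZVP//B3LYP-D3(BJ)/def2-SVP in the gas phase. Treating the low modes after Grimme, we find a 32.3 kcal/mol barrier in free energy (low modes after Grimme, 1 atm) above the reactant at its lowest located minimum at ωB97M-V/def2-TZVP//B3LYP-D3(BJ)/def2-SVP in the gas phase. The last rung of the ladder, with both of those choices made, is a 32.3 kcal/mol barrier in free energy (low modes after Grimme, 1 M) above the reactant at its lowest located minimum at ωB97M-V/def2-TZVP//B3LYP-D3(BJ)/def2-SVP in the gas phase.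

The same ladder can be read at the level of the geometries as well. There, going from electronic energy to electronic energy with zero-point energy at B3LYP-D3(BJ)/def2-SVP in the gas phase lowers the barrier, counted from the reactant at its lowest located minimum, by 4.0 kcal/mol. On the next rung, going from electronic energy to enthalpy at B3LYP-D3(BJ)/def2-SVP in the gas phase lowers the barrier, counted from the reactant at its lowest located minimum, by 3.0 kcal/mol. Then going from electronic energy to free energy (harmonic, 1 atm) at B3LYP-D3(BJ)/def2-SVP in the gas phase lowers the barrier, counted from the reactant at its lowest located minimum, by 5.5 kcal/mol, while going from electronic energy to free energy (low modes after Grimme, 1 atm) at B3LYP-D3(BJ)/def2-SVP in the gas phase lowers the barrier, counted from the reactant at its lowest located minimum, by 5.2 kcal/mol.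

Now keep the kind of energy and the structures, and change only the method. Level after level on the same structures (the saddle point and the minima on both sides, from B3LYP-D3(BJ)/def2-SVP), the barrier in electronic energy above the reactant at its lowest located minimum in the gas phase reads 31.9 kcal/mol at B3LYP-D3(BJ)/def2-SVP, 29.0 kcal/mol at B3LYP-D3(BJ)/def2-TZVP, 37.9 kcal/mol at M06-2X/6-311+G(d,p) and 37.5 kcal/mol at ωB97M-V/def2-TZVP. Set against the geometry's own level, in electronic energy in the gas phase, the change from B3LYP-D3(BJ)/def2-SVP to B3LYP-D3(BJ)/def2-TZVP//B3LYP-D3(BJ)/def2-SVP lowers the barrier, counted from the reactant at its lowest located minimum, by 2.9 kcal/mol. For the remaining comparison, in electronic energy in the gas phase, the change from B3LYP-D3(BJ)/def2-SVP to M06-2X/6-311+G(d,p)//B3LYP-D3(BJ)/def2-SVP raises the barrier, counted from the reactant at its lowest located minimum, by 6.0 kcal/mol.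

Where does the step lead? The path closes with a -24.7 kcal/mol reaction energy in electronic energy between the minima at the two ends of the path at B3LYP-D3(BJ)/def2-SVP in the gas phase. The step ends with a -19.9 kcal/mol reaction energy in electronic energy between the minima at the two ends of the path at ωB97M-V/def2-TZVP//B3LYP-D3(BJ)/def2-SVP in the gas phase.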